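`COC(OC)/[N:9]=[C:8](\C)[O:5][C:1](C)=O`

The question is what each molecule of this step is, and which bonds are new and which are gone on the way from the left side to the right side. A dimethoxymethyl group sits on N9, a methyl group on C8, and a methyl group and a carbonyl oxygen on C1, in the step as drawn: `COC(OC)/[N:9]=[C:8](\C)[O:5][C:1](C)=O>>COC(OC)[N:9]([C:8](C)=[O:5])[C:1](C)=O`. As drawn, from left to right, this step is a Mumm rearrangement. On the left, N9 has a double bond to C8, and C8 has a single bond to O5, which joins it to the acetyl carbon C1. Two atoms, C8 and O5, stand between N9 and C1 in that chain. On the right, N9 has three single bonds, to the dimethoxymethyl carbon, to C8 and to C1, and C8 and C1 are the carbonyl carbons of two acetyl groups on one nitrogen. O5 is bonded to two carbons on the left, C8 and C1, and to one carbon on the right, C8. C1 passes from O5 to N9: N9-C1 forms and O5-C1 breaks. C8-O5 rises to a double bond, and C8-N9 drops to a single bond. Both levels are run on one set of geometries, from B3LYP-D3(BJ)/def2-SVP; a reaction energy is the difference between the reactant and the product, each at its lowest located minimum; the energies are electronic, in the gas phase. From B3LYP/def2-SVP to B3LYP-D3(BJ)/def2-SVP this step's reaction energy goes from -16.5 kcal/mol to -18.5 kcal/mol: a shift of -2.0 kcal/mol. Among the 147 steps counted for this class, shifts run from -3.3 kcal/mol to -1.1 kcal/mol in eight cases of ten, with a median of -2.5 kcal/mol; this step, one of those counted, lies inside that span. For a further step in this class, the estimate of the reaction energy at B3LYP-D3(BJ)/def2-SVP is the value at B3LYP/def2-SVP less 2.5 kcal/mol; 1.4 kcal/mol is the margin, as far as that span reaches from the median; what the margin covers is the shift's spread among the counted steps, not the error of either level. Applied to this step, the rule turns -16.5 kcal/mol into -19.0 kcal/mol (less 2.5 kcal/mol); the value computed at B3LYP-D3(BJ)/def2-SVP is -18.5 kcal/mol; the difference, 0.5 kcal/mol, is inside the margin.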